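`C[CH2:1][OH:6].CC(C)[N:4]=[CH2:5]>>C[CH:1]=[O:6].CC(C)[NH:4][CH3:5]`

`C[CH2:1][OH:6].C[Si](C)(C)C[N:4]=[CH2:5]>>C[CH:1]=[O:6].C[Si](C)(C)C[NH:4][CH3:5]`

The pair shown is made of two reactions of a single class: from left to right as drawn, an uncatalysed transfer of two hydrogens from an alcohol to an imine each time.

Same in both: the alcohol on the left-hand side, with H1 on C1 and H6 on O6, and the aldehyde on the right-hand side. In the isopropyl member and in the (trimethylsilyl)methyl member alike, the alcohol's partner on the left-hand side is an imine with a double bond between C5 and N4, and the right-hand side holds the matching secondary amine. The bond changes are the same for both, so I note them once. H1-C5 and H6-N4 are the new bonds; H1-C1 and O6-H6 are gone. C1-O6 rises to a double bond, and C5-N4 drops to a single bond.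

The one changed group sits on N4, on both sides of each reaction, so it is on an atom whose bonds change. In the isopropyl member, N4 is bonded to the carbon that carries two methyl groups. In the (trimethylsilyl)methyl member, N4 is bonded to a methylene carbon, and the silicon with its three methyl groups is further off, on that methylene carbon. On the right-hand side, H6 is the new partner on N4, right beside the group.

The level B3LYP-D3(BJ)/def2-SVP and electronic energy are common to the four reaction energies; the same structures, those optimised in the gas phase, are used in both media; for both members the reaction energy is taken between the separate, relaxed molecules of the two sides, right-hand side less left-hand side; lower means further towards the negative; at 1.0 kcal/mol or less apart, two reaction energies are too close to call.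

The isopropyl member's reaction energy in the gas phase amounts to -9.2 kcal/mol, the (trimethylsilyl)methyl member's to -7.9 kcal/mol; the isopropyl member's reaction energy is the lower of the two, by 1.3 kcal/mol.

The reaction energies in a conductor-like polarizable continuum model of acetonitrile are -8.8 kcal/mol (the isopropyl member) and -7.4 kcal/mol (the (trimethylsilyl)methyl member): a difference of 1.4 kcal/mol, and the isopropyl member lies lower.

Subtracting the isopropyl member's reaction energy from the (trimethylsilyl)methyl member's gives the energy of a formal exchange: the (trimethylsilyl)methyl member's reaction forwards, the isopropyl member's backwards.

From the gas phase to the conductor-like model of acetonitrile, +0.4 kcal/mol is the shift of the isopropyl member's reaction energy and +0.5 kcal/mol that of the (trimethylsilyl)methyl member's; with its sign, the difference is +1.3 kcal/mol before and +1.4 kcal/mol after the change, 0.1 kcal/mol apart.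

For this class the count runs over 133 pairs, which draw on 123 reactions: signs aside, the median is 0.6 kcal/mol for a reaction energy's shift and 0.5 kcal/mol for a difference's change, and 1.0 kcal/mol bounds the change in eight pairs out of ten; ranking is possible in the gas phase for 91 pairs: in the conductor-like model of acetonitrile the ranking comes out the same in 89, opposite in none, too close to call in 2; this pair was itself counted.

If a further pair from the class is to be judged, the difference in the gas phase is kept as the estimate in the conductor-like model of acetonitrile, with 1.0 kcal/mol either way covering eight cases out of ten; the ranking is kept in 89 of 91 ranked pairs; one reaction energy alone shifts by 0.6 kcal/mol in the median, more than the 0.5 kcal/mol of a difference but short of double; the counts compare one setting with the other and give no verdict on the continuum model.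

The rule, applied to this pair, misses by 0.1 kcal/mol, within the 1.0 kcal/mol allowed; the ranking is the same both times: the isopropyl member lies lower in the gas phase and in the conductor-like model of acetonitrile.

How often such an estimate holds was counted on some computed cases of the class; for further cases it may hold less often.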